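A: How high is the barrier when this iron complex hands a hydride to the ketone?

B: Take the drawing first, an aryl methyl ketone beside an iron complex: `CC(=O)NC[C@H]1CN(c2ccc([C:5](C)=[O:3])c(C)c2)C(=O)O1.[FeH2:8]<-1<-2(<-[NH:6](CC[P:4]2(C)C)CC[P:7]1(C)C)<-[C-]#[O+]>>CC(=O)NC[C@H]1CN(c2ccc([C@H:5](C)[O-:3])c(C)c2)C(=O)O1.[FeH+:8]<-1<-2(<-[C-]#[O+])<-[NH:6](CC[P:7]2(C)C)CC[P:4]1(C)C`. What happens here is the shift of a hydride from a pincer complex of iron to a carbonyl group, as far as the ion pair.

A: And the method?

B: A neural network potential named OrbMol v2 yielded the energies and coordinates. The complex was taken as a singlet throughout.

A: What sits on the metal?

B: In the starting complex Fe8 holds carbon monoxide and an amine pincer with two dimethylphosphino arms. P4 and P7 are each joined to N6 by an ethylene link, N6 carries H6, and both H8a and H8b are bonded to Fe8 as well. An arrow in the drawing is a bond whose two electrons come from the ligand.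

A: And the organic partner?

B: The ketone carbon C5 carries O3 and a methyl group and sits on a benzene ring, which also bears a methyl group beside it and the nitrogen of a cyclic carbamate. The two molecules make up one complex at the start.

A: Which bonds change?

B: As the drawing has it, C5-H8a forms, and Fe8-H8a breaks.

A: Was there a forecast?

B: The forecaster saw the structures, the type of step, the method and a remark on the start, but no number. The forecaster read H8a and H8b as opposed hydrides on Fe8, each weakening the bond across from it, which made H8a unusually hydridic. It judged that the electron-rich phosphino arms and the amine outweighed what carbon monoxide accepted, that losing H8a eased the opposed arrangement, and that H8b could support the vacant site in the cation. It took the ketone as only moderately electrophilic, for the ring nitrogen gave little while its electrons were shared with the carbamate, and the ortho methyl group hindered C5 enough to add slightly to the barrier. It gave the key assistance to H6, which it pictured hydrogen-bonding to O3 as charge built there. That contact, it reasoned, kept the alkoxide tightly paired with the cation, the attraction nearly cancelling the cost of separating charge and leaving the pair slightly uphill. For a step near thermoneutral it placed the saddle roughly central, slightly late in charge transfer, with Fe8-H8a moderately stretched and C5-H8a still long.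

A: What did the calculation find for the geometry?

B: At the top C5-H8a measures 1.62 Å, and at the top Fe8-H8a stands at 1.67 Å. O3···H6 reads 1.68 Å at the top, and N6-H6 is 1.04 Å at the top. At the top O3-C5 is 1.26 Å. Fe8-H8b is 1.53 Å at the top, and Fe8-N6 is 2.06 Å at the top. Fe8-P7 stands at 2.19 Å at the top, and Fe8-P4 is 2.18 Å at the top.

A: What does the finish look like?

B: The step ends at an ion pair, in which O3 is held by H6 on N6, and at the end H8a still bridges to Fe8, although the drawing gives no bond. No bond lengths are given for the start and the end, as too few were checked.

A: Now the energies.

B: OrbMol v2 was fitted to ωB97M-V/def2-TZVPD, and a small network taught at this level on like steps corrected the electronic energies. Zero-point energy is missing from the electronic energies, and a hydrogen moves in this step. Counting starts at the starting form, with gas-phase electronic energy. The step has an activation barrier of 7.6 kcal/mol. Only one starting arrangement and conformer of the partners was followed. The step ends 3.4 kcal/mol above its start, leaving 4.2 kcal/mol for the reverse step.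

A: How did the forecast fare?

B: On the barrier the forecaster said 10.0 kcal/mol, which is 2.4 kcal/mol too high, and on end minus start the forecaster said 2.0 kcal/mol, which is 1.4 kcal/mol too low. For C5-H8a at the saddle the guess, 1.62 Å, equals what was computed, and the guess for Fe8-H8a at the saddle, 1.70 Å, turned out 0.03 Å too long.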